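`O=[S:3]1(=O)[CH2:7][CH:6]=[CH:9][C@H:1]1F>>O=[S:3]=O.F/[CH:1]=[CH:9]\[CH:6]=[CH2:7]`

`O=[S:3]1(=O)[CH2:7][CH:6]=[CH:9][C@@H:1]1c1ccc(Cl)cc1>>O=[S:3]=O.Clc1ccc(/[CH:1]=[CH:9]\[CH:6]=[CH2:7])cc1`

Read from left to right, both reactions drawn here are of one class: each is a cheletropic loss of sulfur dioxide from a 3-sulfolene to a diene.

Both reactants share one skeleton, a five-membered ring of one sulfur and four carbon atoms. Sulfur S3 carries two oxygen atoms and is bonded within the ring to C1 and C7. C7 is a methylene carbon bonded to C6; C6 and C9 are joined by the ring's double bond, and C9 is bonded to C1, a stereocentre bearing one hydrogen and the group that varies. In the fluoro member and in the 4-chlorophenyl member alike, C7-S3 and C1-S3 break, and no bond forms between atoms previously unbonded. As drawn, C7-C6 rises to a double bond, C9-C1 rises to a double bond, and C6-C9 drops to a single bond. The one change lies on C1: the fluoro member has a fluorine atom there, and the 4-chlorophenyl member has a benzene ring, attached through one ring carbon and bearing chlorine at the opposite ring position. The group therefore stands directly on a reacting atom, one whose bond to S3 breaks. C7, the other carbon bonded to S3, carries two hydrogens. The products are sulfur dioxide, made up of S3 and its two oxygen atoms, and an open-chain diene running C7, C6, C9, C1, with the group on C1 at its end.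

Both members' barriers are counted from the reactant at its lowest located minimum; all barriers here are electronic energies in the gas phase; one set of geometries, from B3LYP-D3(BJ)/def2-SVP, serves both levels; gaps of 1.0 kcal/mol or less are left uncalled.

The fluoro member's barrier stands at 17.2 kcal/mol and the 4-chlorophenyl member's at 19.9 kcal/mol at B3LYP/def2-SVP; the fluoro member's is the lower by 2.7 kcal/mol.

For the fluoro member the barrier at B3LYP-D3(BJ)/def2-SVP is 17.5 kcal/mol, for the 4-chlorophenyl member it is 19.1 kcal/mol: the fluoro member has the lower barrier, by 1.6 kcal/mol.

From B3LYP/def2-SVP to B3LYP-D3(BJ)/def2-SVP the fluoro member's barrier moves by +0.3 kcal/mol and the 4-chlorophenyl member's by -0.8 kcal/mol; the gap, the 4-chlorophenyl member's barrier less the fluoro member's, goes from +2.7 kcal/mol to +1.6 kcal/mol: a move of 1.1 kcal/mol.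

Across 438 counted pairs of 294 reactions in this class, by size, the median move is 0.6 kcal/mol for a barrier and 0.5 kcal/mol for a gap, and eight gaps of ten move by 1.1 kcal/mol or less; taken over the 287 pairs whose gap is called at B3LYP/def2-SVP: the same order at B3LYP-D3(BJ)/def2-SVP in 233, the other order in none, too close to call in 54; this pair is among those counted.

Should a further pair of this class come up, the gap at B3LYP-D3(BJ)/def2-SVP is estimated as the gap at B3LYP/def2-SVP, plus or minus 1.1 kcal/mol in eight cases of ten; the barriers themselves move somewhat further: 0.6 kcal/mol in the median against 0.5 kcal/mol, less than twice as far; these numbers are on the change of level alone, not on how true either level is.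

Worked on this pair: a move of 1.1 kcal/mol, within the allowance of 1.1 kcal/mol; the pair's order holds: the fluoro member has the lower barrier at B3LYP/def2-SVP and at B3LYP-D3(BJ)/def2-SVP.

How often such an estimate holds was counted on some computed cases of the class; for further cases it may hold less often.

The barriers are better taken from ωB97M-V/def2-TZVP, which on the same geometries gives 31.9 kcal/mol for the fluoro member and 34.4 kcal/mol for the 4-chlorophenyl member.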